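At the reactant end of the path no new bond exists yet, so the place to start is the drawing, the way any of us reads a scheme. The reaction as drawn is `Clc1ccc(/[CH:4]=[S+:1]/[O-:7])cc1.C[C:2]#[CH:6]>>C[C:2]1=[CH:6][C@H:4](c2ccc(Cl)cc2)[S:1][O:7]1`.

On the left, C4 carries a hydrogen and the chlorine-bearing benzene ring and is double-bonded to S1. S1 also carries O7, with the formal positive charge on S1 and the formal negative charge on O7. The partner is propyne: C2 bears the methyl group, C6 bears the terminal hydrogen, and the two are joined by a triple bond.

On the right, S1, C4, C6, C2 and O7 make a ring of five atoms, and both formal charges are gone. The drawing also fixes which ends meet: C4 pairs with C6, the carbon with the hydrogen, and O7 pairs with C2, the carbon with the methyl group. So two bonds form, C4-C6 and O7-C2. C4-S1 drops to a single bond, and C6-C2, a triple bond on the left, is a double bond on the right. C4 becomes a stereocentre in the drawn ring.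

As drawn, from left to right, this step is a 1,3-dipolar cycloaddition of a sulfine (a thiocarbonyl oxide) to an alkyne.

Two new bonds have to appear in this ring. Does the path run in one stage or in several? The path runs in one stage.

Now for some numbers. To set the terms, energies are given in electronic energy at B3LYP-D3(BJ)/def2-SVP in the gas phase, unless something else is named, and a barrier is counted from the complex of the two partners. For the bonds, by bond order is meant the Wiberg bond order in the IAO basis.

The atoms to watch are C4 and C6 on one side, O7 and C2 on the other. 2% into the stretch of the path in which the bonds change, the electronic energy at B3LYP-D3(BJ)/def2-SVP in the gas phase stands at 8.9 kcal/mol above the complex of the two partners; C4-C6 is 2.56 Å long (bond order 0.07), O7-C2 is 2.59 Å long (0.05).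

How high is the barrier on this path? The climb comes out as a barrier of 17.2 kcal/mol in electronic energy above the complex of the two partners at B3LYP-D3(BJ)/def2-SVP in the gas phase. Beside it stands a barrier of 23.1 kcal/mol in electronic energy above the complex of the two partners at ωB97M-V/def2-TZVP//B3LYP-D3(BJ)/def2-SVP in the gas phase.

Where does the transition state lie? The transition state comes at 36% of the stretch of the path in which the bonds change, and judged by how far the bond changes have come, the transition state is early.

Back to the same atoms, C4 with C6 and O7 with C2, on the far side of the transition state. 77% into the stretch of the path in which the bonds change, the electronic energy at B3LYP-D3(BJ)/def2-SVP in the gas phase stands at 15.8 kcal/mol below the complex of the two partners; C4-C6 is 1.68 Å long (bond order 0.91), O7-C2 is 1.76 Å long (0.77).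

The point at 77% of that stretch is not the path's end: its energy stands 39.1 kcal/mol above the minimum at the product end of the path. The step has a reaction energy in electronic energy between the minima at the two ends of the path at B3LYP-D3(BJ)/def2-SVP in the gas phase that comes to -54.9 kcal/mol. The def2-SVP basis is too small for the bonds of oxidised sulfur. On the same geometries the more reliable ωB97M-V/def2-TZVP gives this step a reaction energy of -48.7 kcal/mol.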